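Which bonds have to be made and broken in `C[C:5](C#N)=[N+:4]=[N-:1].C/[N:8]=[CH:7]/CC(F)(F)F>>C[C@@:5]1(C#N)[N:4]=[N:1][N:8](C)[C@@H:7]1CC(F)(F)F`, and what stands at the reacting atoms?

As drawn, from left to right, this step is a 1,3-dipolar cycloaddition of a diazo compound to an imine.

Two bonds form, C5-C7 and N1-N8. None of the drawn bonds breaks outright: C5-N4 drops to a single bond, and C7-N8 drops to a single bond. The molecule on the left is the diazo compound `C[C:5](C#N)=[N+:4]=[N-:1]`. Its chain of C5, N4 and N1 carries a formal positive charge on N4 and a formal negative charge on N1, and C5 bears a methyl group and a cyano group. The molecule on the right is the imine `C/[N:8]=[CH:7]/CC(F)(F)F`. Its N8 bears a methyl group, and its C7 bears one hydrogen and a methylene group that ends in a trifluoromethyl group. The product `C[N:8]1[N:1]=[N:4][C@@:5](C)(C#N)[C@H:7]1CC(F)(F)F` is one neutral molecule with a five-membered ring of three nitrogens and two carbons, running C5, N4, N1, N8, C7 and back to C5. In this ring N4 and N1 are joined by a double bond and carry no formal charge. C5 and C7 are stereocentres, each with its configuration as drawn.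

Electronic energies in the gas phase are used throughout; both levels are run on one set of geometries, from B3LYP-D3(BJ)/def2-SVP; by reaction energy is meant the difference between the separate, relaxed molecules of the two sides. This step's reaction energy reads -22.4 kcal/mol at M06-2X/def2-TZVP and -26.7 kcal/mol at ωB97M-V/def2-TZVP, a shift of -4.3 kcal/mol. Among the 68 steps counted for this class, the same change of level shifts the reaction energy by -3.7 kcal/mol in the median, by -4.2 kcal/mol to -2.9 kcal/mol in eight of ten; this step, one of those counted, lies under that span. For a further step in this class, its reaction energy at M06-2X/def2-TZVP less 3.7 kcal/mol stands for the one at ωB97M-V/def2-TZVP, usually to within 0.8 kcal/mol, as far as that span reaches from the median; it is the shift's spread that the margin measures: how near either level comes to the true value is another matter. On this step: -22.4 kcal/mol less 3.7 kcal/mol gives -26.1 kcal/mol; the calculation at ωB97M-V/def2-TZVP has -26.7 kcal/mol, a gap of 0.6 kcal/mol, inside the margin; since the margin is the span's longer side, a step beyond the end nearer the median can still lie inside it.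

How often such an estimate holds was counted on some computed cases of the class; for further cases it may hold less often.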